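We put the step on the board as drawn, `C[C:2]1=[CH:4][C@H:5]2[C:11](=O)[O:1][C@:6]1(C(F)(F)F)[CH:8]=[CH:10]2>>O=[C:11]=[O:1].C[c:2]1[c:6](C(F)(F)F)[cH:8][cH:10][cH:5][cH:4]1`, and look at what sits around the reacting atoms. C6 carries the trifluoromethyl group, and its neighbour C2 carries the methyl group. C5 carries one hydrogen. O1 and C11 make up the bridge between C6 and C5, and C11 also holds the carbonyl oxygen. The double bonds of the bicycle lie between C2 and C4 and between C8 and C10. As drawn, from left to right, this step is a retro-Diels-Alder loss of carbon dioxide from the bicyclic adduct of a 2-pyrone and an alkyne. Reading across the arrow, we see that two bonds break, C5-C11 and C6-O1. O1 and C11 leave in carbon dioxide, and the six carbons C2, C4, C5, C6, C8 and C10 remain as a benzene ring.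

How high is the pass on the way there? The forecaster reasoned that the new ring would begin to be felt at the saddle point, and it expected that to pull the barrier down. And where does the path end? The forecaster argued that the new ring, the opened bicycle and the very stable carbon dioxide should make the step run downhill.

Before any height goes on the board, we fix our convention: unless something else is named, an energy here is an electronic energy at ωB97M-V/def2-TZVP on geometries from B3LYP-D3(BJ)/def2-SVP in the gas phase, and a barrier is counted from the reactant at its lowest located minimum. For this step, the calculation arrives at a barrier of 21.6 kcal/mol in electronic energy above the reactant at its lowest located minimum at ωB97M-V/def2-TZVP//B3LYP-D3(BJ)/def2-SVP in the gas phase. The blind forecast of 27.0 kcal/mol for the barrier in electronic energy above the reactant at its lowest located minimum at ωB97M-V/def2-TZVP//B3LYP-D3(BJ)/def2-SVP in the gas phase was 5.4 kcal/mol too high.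

Now we walk through the kinds of energy at this one saddle point. Our next entry is a barrier of 20.0 kcal/mol in electronic energy with zero-point energy above the reactant at its lowest located minimum at ωB97M-V/def2-TZVP//B3LYP-D3(BJ)/def2-SVP in the gas phase. The enthalpy of activation is the heat content of the saddle point minus that of the reactant, with zero-point and thermal motion counted in. Under that heading we write a barrier of 20.2 kcal/mol in enthalpy above the reactant at its lowest located minimum at ωB97M-V/def2-TZVP//B3LYP-D3(BJ)/def2-SVP in the gas phase. Free energy enters as a barrier of 19.6 kcal/mol in free energy (harmonic, 1 atm) above the reactant at its lowest located minimum at ωB97M-V/def2-TZVP//B3LYP-D3(BJ)/def2-SVP in the gas phase. The treatment of the low modes brings us to a barrier of 19.7 kcal/mol in free energy (low modes after Grimme, 1 atm) above the reactant at its lowest located minimum at ωB97M-V/def2-TZVP//B3LYP-D3(BJ)/def2-SVP in the gas phase. The standard state comes next, and we write a barrier of 19.7 kcal/mol in free energy (low modes after Grimme, 1 M) above the reactant at its lowest located minimum at ωB97M-V/def2-TZVP//B3LYP-D3(BJ)/def2-SVP in the gas phase. On the harmonic line, the same change gives a barrier of 19.6 kcal/mol in free energy (harmonic, 1 M) above the reactant at its lowest located minimum at ωB97M-V/def2-TZVP//B3LYP-D3(BJ)/def2-SVP in the gas phase.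

From where do we count? Every barrier so far starts from the reactant at its lowest located minimum. The minimum at the reactant end of the path is a starting point of its own, and counting from it we have a barrier of 21.5 kcal/mol in electronic energy above the minimum at the reactant end of the path at ωB97M-V/def2-TZVP//B3LYP-D3(BJ)/def2-SVP in the gas phase.

Now we follow the path to its far end. The step ends with a reaction energy in electronic energy between the minima at the two ends of the path at ωB97M-V/def2-TZVP//B3LYP-D3(BJ)/def2-SVP in the gas phase that comes to -48.2 kcal/mol. We also note a reaction energy in electronic energy between the minima at the two ends of the path at B3LYP-D3(BJ)/def2-SVP in the gas phase that comes to -54.6 kcal/mol. The board then takes a reaction energy in electronic energy between the separate, relaxed molecules of the two sides at ωB97M-V/def2-TZVP//B3LYP-D3(BJ)/def2-SVP in the gas phase that comes to -44.6 kcal/mol. The blind forecast of -45.0 kcal/mol for the reaction energy in electronic energy between the separate, relaxed molecules of the two sides at ωB97M-V/def2-TZVP//B3LYP-D3(BJ)/def2-SVP in the gas phase was 0.4 kcal/mol too low, which counts as a hit.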